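I start with what is drawn. The reactant is `C=[C:2]([CH:4]=O)[CH:8]=O`. C2 is the inner carbon of a terminal alkene. It carries two formyl groups. One formyl carbon is C4, and H4 sits on it. The other formyl carbon is C8, which keeps its own hydrogen and its own oxygen.

Now the products: `C=[C:2]=[C:4]=O` and `O=[CH2:8]`. I read off the bookkeeping. C4-H4 breaks. C8-H4 forms. C2-C8 breaks. C2-C4, drawn single in the reactant, rises to a double bond in the cumulene. H4 hops from one formyl carbon to the other, and C8 leaves with it. The reacting atoms H4, C4, C2 and C8 make a ring of four atoms at the transition state.

What would one expect from the structures alone? The forecaster reasoned that a tight four-centre hydrogen transfer could not have good orbital overlap and should cost a great deal of energy. It reasoned that the products gain no strongly stabilising feature, so the barrier would get no help from the slope toward products. The forecaster pictured H4 moving with hydride-like character toward a carbonyl carbon that it thought ready to accept it. The forecaster thought C2-C8 would resist stretching until the hydrogen transfer had reorganised the electrons. It therefore expected C4-H4 to change before C2-C8. From that asymmetry the forecaster inferred that the carbon-carbon cleavage would be a second distinct phase behind the one saddle point. The forecaster argued that the saddle point should sit close to the product side, since the heavy-atom cleavage would come afterwards and the reaction should release no energy.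

Now I walk the path. Two conventions before anything else. For energies: unless something else is named, an energy here is an electronic energy at B3LYP-D3(BJ)/def2-SVP in the gas phase, and a barrier is counted from the minimum at the reactant end of the path. For bonds: the bond orders are of Wiberg's kind, in the IAO basis.

I begin near the reactant end and ask where H4 stands relative to its two carbons. In the calculation, at 2% of the stretch of the path in which the bonds change the electronic energy at B3LYP-D3(BJ)/def2-SVP in the gas phase is 27.9 kcal/mol above the minimum at the reactant end of the path, with C8-H4 at 2.01 Å (bond order 0.02), C4-H4 at 1.14 Å (0.84), C2-C8 at 1.53 Å (0.95).

Where is the top? The transition state lies at 31% of the stretch of the path in which the bonds change. The climb to it comes out as a barrier of 72.3 kcal/mol in electronic energy above the minimum at the reactant end of the path at B3LYP-D3(BJ)/def2-SVP in the gas phase. A single-point check on the same geometries gives a barrier of 76.1 kcal/mol in electronic energy above the minimum at the reactant end of the path at ωB97M-V/def2-TZVP//B3LYP-D3(BJ)/def2-SVP in the gas phase. On the height: the blind forecast of 62.0 kcal/mol for the barrier in electronic energy above the minimum at the reactant end of the path at B3LYP-D3(BJ)/def2-SVP in the gas phase was 10.3 kcal/mol too low.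

What do the three bonds look like at that top? There, at the transition state, C4-H4 is further along than C2-C8. Likewise, at the transition state, C2-C8 is less advanced than C8-H4. As for the character of the saddle point, the blind forecast that the transition state would be late does not hold: judged by how far the bond changes have come, the transition state is central.

Next I want the midpoints of each change. For the hydrogen, C4-H4 is half changed at 21% of the stretch of the path in which the bonds change, and C8-H4 is half changed at 26% of that stretch. For the carbon skeleton, C2-C8 is half changed at 69% of that stretch. Turning to the sequence: the blind forecast that C4-H4 would change before C2-C8 along the path holds: along the path C4-H4 changes before C2-C8.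

Does the path split into separate phases? The forecast that the path would run in two stages does not hold: the path has a single stage.

One more stop, on the product side of the top. The bond to look at now is C2-C8. The optimised path shows that at 75% of the stretch of the path in which the bonds change the electronic energy at B3LYP-D3(BJ)/def2-SVP in the gas phase is 54.6 kcal/mol above the minimum at the reactant end of the path, with C8-H4 at 1.12 Å (bond order 0.90), C4-H4 at 2.60 Å (0.00), C2-C8 at 1.88 Å (0.45).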